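Which bonds have to be made and broken here? Take the reaction as drawn: `C[C:9](=[O:6])[C:1](c1ccncc1)=[C:3](C)[CH3:4]>>C/[C:9]([OH:6])=[C:1](\c1ccncc1)[C:3](C)=[CH2:4]`. H4-O6 has to form, and H4-C4 has to break. As drawn, from left to right, this step is a [1,5] sigmatropic shift of hydrogen from a methyl group, cis to the carbonyl group, to the oxygen of an enone or enal, giving a dienol. What do you have in the reactant, `C[C:9](=[O:6])[C:1](c1ccncc1)=[C:3](C)[CH3:4]`? It is a ketone: C9 carries a methyl group and the carbonyl oxygen O6, and it is bonded to C1. C1 bears a pyridine ring, attached at the ring carbon opposite the nitrogen, and has a double bond to C3. What sits on C3? Two methyl groups, and one of them is C4, which holds H4 among its three hydrogens. And what do you find in the product, `C/[C:9]([OH:6])=[C:1](\c1ccncc1)[C:3](C)=[CH2:4]`? O6 now bears the former H4 as a hydroxyl group, and C4 is a methylene end. C9-O6 drops to a single bond. C1-C9 rises to a double bond. C3-C1 drops to a single bond. C4-C3 rises to a double bond. On geometries from B3LYP-D3(BJ)/def2-SVP throughout: electronic energies in the gas phase, with barriers from the reactant at its lowest located minimum. This step's barrier reads 26.9 kcal/mol at B3LYP-D3(BJ)/def2-SVP and 30.1 kcal/mol at ωB97M-V/def2-TZVP, a move by +3.2 kcal/mol. In its class the 225 steps computed alike have a median move of +2.9 kcal/mol; eight of ten are found in the span from +2.1 kcal/mol to +3.7 kcal/mol: this step lies inside that span. Take the barrier at B3LYP-D3(BJ)/def2-SVP of a next step computed alike and add the median of its class; the barrier at ωB97M-V/def2-TZVP should lie within 0.8 kcal/mol of that: no fewer than eight of ten counted steps lay within the allowance. Before anything is added, this step's two barriers stand 3.2 kcal/mol apart; adding the median gives 29.8 kcal/mol and leaves 0.3 kcal/mol: within the allowance. This step is itself among the 225 steps counted.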